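What happens to each atom when this ketene meets this alkyne, and what do the two sides of the step come to?

Read the groups on the reacting atoms straight off the drawing: `O=[C:5]=[C:3](Cl)Cl.CC(C)(C)[C:7]#[CH:9]>>CC(C)(C)[C:7]1=[CH:9][C:3](Cl)(Cl)[C:5]1=O`. The step drawn here, read from left to right, is a [2+2] cycloaddition of a ketene with an alkyne to a cyclobutenone.

On the left stand two molecules. The ketene `O=[C:5]=[C:3](Cl)Cl` has its two carbons joined by the double bond C3-C5; C3 carries two chlorine atoms, and C5 is the central carbon of the chain and holds the oxygen by a double bond. The alkyne `CC(C)(C)[C:7]#[CH:9]` has the triple bond C7-C9; C7 carries the tert-butyl group, and C9 carries the alkyne's one hydrogen. On the right stands one molecule, the cyclobutenone `CC(C)(C)[C:7]1=[CH:9][C:3](Cl)(Cl)[C:5]1=O`. Its ring has four members, all of them carbon. Two bonds are new on the product side: C3-C9 joins the carbon with the two chlorine atoms to the carbon with the hydrogen, and C5-C7 joins the carbon with the oxygen to the carbon with the tert-butyl group. No bond is gone outright. C3-C5 drops to a single bond. C7-C9, triple on the left, is the ring's double bond on the right.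

In this class two molecules become one; for both reaction energies the reactant side's energy is taken off the product side's: a difference between the separate, relaxed molecules of the two sides; a single level serves throughout, B3LYP-D3(BJ)/def2-SVP in the gas phase, for geometries and harmonic frequencies too; each species counts as an ideal gas at 1 atm, 298.15 K. This step's reaction energy is -59.2 kcal/mol in electronic energy and -43.5 kcal/mol in free energy: a correction of +15.7 kcal/mol. +13.0 kcal/mol is the entropy term by itself: two freely moving molecules have become one, which trades translation and rotation for vibration; beside the entropy term stands +2.7 kcal/mol of zero-point energy and thermal enthalpy. Over all 22,021 computed steps in which two molecules become one, whatever their class, none larger than 28 non-hydrogen atoms, the median correction is +18.1 kcal/mol, four in five from +16.1 kcal/mol to +19.7 kcal/mol; for a similar step of a class not counted here: add 18.1 kcal/mol to its electronic reaction energy; margin 2.0 kcal/mol. That margin comes from the classes counted, most of them cycloadditions, and does not hold for every class: many steps that join two molecules add only about 15 kcal/mol. In this class by itself 76 steps are counted: a median correction of +15.9 kcal/mol, with four in five from +15.0 kcal/mol to +17.3 kcal/mol; the step told here stands inside that range. On a further step of the class the estimate of the reaction energy in free energy is its electronic reaction energy plus 15.9 kcal/mol, give or take 1.4 kcal/mol, as far as that range reaches from the median; a margin here is on the correction alone, not on the reaction energy's own accuracy. On this step, by the count of molecules alone, -59.2 kcal/mol plus 18.1 kcal/mol gives -41.1 kcal/mol, 2.4 kcal/mol from the computed -43.5 kcal/mol: outside the count's margin of 2.0 kcal/mol. By the class's median, -59.2 kcal/mol plus 15.9 kcal/mol, the estimate for this step is -43.3 kcal/mol: a gap of 0.2 kcal/mol to the computed -43.5 kcal/mol, inside the class's margin of 1.4 kcal/mol; of the two the class's rule lands nearer.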